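Let me read what is drawn. Both reactants, `C[C@H:2]1[CH2:7][C:8](Oc2ccccc2)=[N:4]1` and `C[C@@H:2]1[CH2:7][C:8](CC#N)=[N:4]1`, are four-membered rings. The ring atoms are C2, C7, C8 and N4. C2 carries a methyl group. C7 is a bare methylene. C8 is double-bonded to N4.

Now the changes. C7-C2 breaks. N4-C2 rises to a double bond. C7-C8 rises to a double bond. C8-N4 drops to a single bond. The ring opens to a chain: `C=C(/N=C/C)Oc1ccccc1` from the phenoxy member, `C=C(CC#N)/N=C/C` from the cyanomethyl member.

The one thing varied is the group on C8. That atom is bonded to C7, one end of the bond that breaks, and two of its own bonds change. In the phenoxy member an oxygen stands directly on C8 and carries the phenyl ring. In the cyanomethyl member a methylene stands on C8 and carries the cyano group.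

From these structures the forecaster reasoned that the cyano group would act only inductively across the saturated carbon. The forecaster argued that the oxygen lone pair would be conjugated with C8-N4 in the reactant of the phenoxy member. At the transition state C8-N4 would be losing double-bond character, while C7-C8 would only be starting to acquire it. That conjugation should then be partly lost, and the new one with the forming alkene should not yet be in place. The forecaster concluded that the reactant would be stabilized more than the transition state. It expected the cyanomethyl member to have the lower barrier, and it guessed the size of the gap as well.

What follows is electronic energy at ωB97M-V/def2-TZVP on geometries from B3LYP-D3(BJ)/def2-SVP in the gas phase wherever nothing else is named, with each barrier counted from the reactant at its lowest located minimum. The blind forecast that the cyanomethyl member would have the lower barrier holds: the barrier in electronic energy above the reactant at its lowest located minimum at ωB97M-V/def2-TZVP//B3LYP-D3(BJ)/def2-SVP in the gas phase for the phenoxy member, 37.1 kcal/mol, is higher than that for the cyanomethyl member, 34.9 kcal/mol. As to the size of the difference, the blind forecast of 2.5 kcal/mol for the gap by which the cyanomethyl member would lie below the other, both barriers taken in electronic energy above the reactant at its lowest located minimum at ωB97M-V/def2-TZVP//B3LYP-D3(BJ)/def2-SVP in the gas phase, came out 0.3 kcal/mol too large, which counts as a hit.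

I fix the difference for the rest of my reasoning: the barrier in electronic energy above the reactant at its lowest located minimum at ωB97M-V/def2-TZVP//B3LYP-D3(BJ)/def2-SVP in the gas phase of the phenoxy member lies 2.2 kcal/mol above that of the cyanomethyl member.

The transition states come next, and I keep the two members side by side. I take the bond that breaks, C7-C2, in each of them. C7-C2 at the transition state of the phenoxy member, 2.17 Å, is longer than that bond at the transition state of the cyanomethyl member, 2.11 Å.

By bond order is meant the Wiberg bond order in the IAO basis, at B3LYP-D3(BJ)/def2-SVP. Next I place each saddle point on its path. The transition state is central in both members.

I leave the saddle points now. Where does the step end? I compare the separate molecules of both sides. The reaction energy in electronic energy between the separate, relaxed molecules of the two sides at ωB97M-V/def2-TZVP//B3LYP-D3(BJ)/def2-SVP in the gas phase for the cyanomethyl member, -3.7 kcal/mol, is lower than that for the phenoxy member, 1.8 kcal/mol.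

One more pair of barriers remains for me to set down. The barrier in electronic energy above the reactant at its lowest located minimum at B3LYP-D3(BJ)/def2-SVP in the gas phase for the phenoxy member, 33.8 kcal/mol, is higher than that for the cyanomethyl member, 32.1 kcal/mol.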